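Notes to self on a hydrogen shift, forecast against calculation. The forecaster saw the two drawn structures, the list of changing bonds, the method and what was asked. It saw no number from the calculation. The reaction is `[H]/N=[CH:9]\[C:1](C)=[CH2:3]>>C[C:1]([CH3:3])=[C:9]=N`.

What the drawings say. In the reactant `[H]/N=[CH:9]\[C:1](=[CH2:3])C`, H9 is bonded to the imine carbon C9. C9 is bonded to C1, and C1 bears a methyl group and a double bond to the methylene carbon C3. In the product `C[C:1]([CH3:3])=[C:9]=N`, the former H9 is bonded to C3, which has become a methyl carbon. Between the two pictures C9-H9 breaks and C3-H9 forms. C1-C3 drops to a single bond and C1-C9 rises to a double bond, next to the carbon-nitrogen double bond that was there from the beginning. The reacting atoms C9, C1, C3 and H9 make a ring of four atoms at the transition state.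

Now the forecaster's reasoning. The forecaster reasoned that a hydrogen shift inside so small a ring has unfavourable orbital symmetry and should therefore carry a very high barrier. It thought the second pi bond developing at C9 could offer some help, and it expected a barrier somewhat under that of an all-carbon framework. The forecaster judged the product to be less stable than the reactant, because conjugation would be given up for a cumulated system. It reasoned that an energy-raising step should push the transition state toward the product side, so it expected a late one. For the geometry the forecaster pictured the hydrogen bridging a compressed angle at C1, so that both partial bonds to H9 should be long. It expected the breaking bond to be considerably stretched and guessed the forming bond to be the shorter of the two.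

The RGD1 data set gives the saddle point and the energies: electronic energies at B3LYP-D3/TZVP in the gas phase, each side as the set optimised it. Ours, on the set's geometries, are the bond orders (Wiberg, IAO basis) and the IAO charges, at B3LYP-D3(BJ)/def2-SVP. The set assigned the saddle point to this reaction with a trained classifier, and it reports no path followed from it at a DFT level.

Geometry comes before the energies in these notes. For the forming bond the optimised saddle point has C3-H9 measuring 1.51 Å at the transition state. The forecast of 1.45 Å for C3-H9 is 0.06 Å shorter than the calculated value and counts as a hit. The breaking bond comes next, with C9-H9 measuring 1.40 Å. On that length, the forecast of 1.55 Å for C9-H9 is 0.15 Å longer than the calculated value and counts as a hit. Side by side: C9-H9 at the transition state, 1.40 Å, is shorter than C3-H9, 1.51 Å. The guess that the forming bond would be the shorter of the two does not hold.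

The bond orders tell how much of each change is in place. The two bonds to H9 show a C3-H9 bond order of 0.45 at the transition state and a C9-H9 bond order of 0.45. The carbon skeleton has a C1-C9 bond order of 1.49 and a C1-C3 bond order of 1.31. As shares of the change: C3-H9 stands at 47% of its change in bond order, and C9-H9 stands at 51% of its change in bond order. On average the two forming and breaking bonds stand at 49% of their change in bond order. Worth noting as well is a synchronicity of 0.96 at the transition state. As for where the saddle point lies between the two sides, the blind forecast that the transition state would be late does not hold: the transition state is central.

Energies to finish. Between reactant and product the calculation finds a 6.2 kcal/mol reaction energy. For the back reaction there is a 74.3 kcal/mol reverse barrier above the product. The forward direction has a barrier above the reactant that comes to 80.6 kcal/mol. Concerning this height, the blind forecast of 80.0 kcal/mol for the barrier lies 0.6 kcal/mol under the calculated value and counts as a hit.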